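The forecaster thought of the separated charges in the substrate on seeing this reaction: `c1cc[c:8](=[O:6])[nH:1]c1.CC(C)(C)O[C@:2](Oc1ccccc1)([N@@H+:4]1C[C@@H]2[C@@H](CNc3nc(-c4ccccn4)cs3)[C@@H]2C1)[O-:10]>>N(C[C@@H]1[C@H]2C[N:4]([C@:2](OC(C)(C)C)(Oc3ccccc3)[OH:10])C[C@H]21)c1scc(n1)-c1ncccc1.[n:1]1[c:8](cccc1)[OH:6]`. The change drawn is a proton relay through 2-pyridone which converts a zwitterionic tetrahedral adduct into the neutral form.

Look at who holds what in the drawing. In the substrate, C2 carries both N4 and O10; N4 has H4 and a formal plus charge, and O10 has a formal minus charge. In the pyridone, N1 has H1, and O6 is double-bonded to C8. On the product side the former H1 sits on O10 and the former H4 sits on O6. So O10-H1 and H4-O6 form, N4-H4 and N1-H1 break, and O6-C8 turns into a single bond. The adduct comes out neutral, and the ring comes out with a hydroxyl group on C8.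

The forecaster reasoned that such charges would be very poorly stabilised in the gas phase. It argued that the bare alkoxide should be an extremely strong base and that the proton on N4 should be quite acidic. The forecaster concluded that removing both charges should be strongly downhill, even after paying for what it mistook for the less favoured tautomer of the ring; in the gas phase the hydroxy form is in fact slightly the more stable. The forecaster pictured the two transfers running around a ring that includes C2. It expected one concerted event, heavily out of balance: H1 should move first at almost no cost, and H4 should then go from N4 to O6 as O6 grew strongly basic. The forecaster judged that the barrier should mainly reflect the tightening of that ring and the loss of the initial arrangement. It reasoned that so exothermic a step should have a transition state early with respect to H4. It expected N4-H4 to be stretched only moderately and H4-O6 to stay the longer of the two.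

Energies and geometries come from a neural network potential named OrbMol v2. Barriers start from the path's first minimum, as gas-phase electronic energy; in that minimum the molecules form one complex.

The height of the step comes out as a 6.1 kcal/mol barrier. The blind forecast of 3.0 kcal/mol for the barrier proved 3.1 kcal/mol too low. For the energy balance of the step, the calculation gives a -0.3 kcal/mol reaction energy from one end of the path to the other, the products staying together as one complex. At this level, and from complex to complex, the step is less downhill than the forecaster expected. The start is one located arrangement of the partners, in one conformer, which need not be the lowest.

Now the bonds, one proton at a time. Bond orders are of Wiberg's kind, computed with GFN2-xTB. Around H1, the structures show N1-H1 at 1.04 Å at the reactant end and N1-H1 at 1.37 Å in the transition structure. On the side of O10, the geometry has O10-H1 at 1.14 Å at the transition state and O10-H1 at 0.99 Å in the path's last minimum. In bond orders, H1 shows a bond order of 0.34 for N1-H1 at the saddle and a bond order of 0.53 for O10-H1. Two carbon-oxygen bonds enter the account as well, with a bond order of 1.12 for C2-O10 and a bond order of 1.37 for O6-C8. Around H4, the bond orders come to a bond order of 0.67 for N4-H4 and a bond order of 0.22 for H4-O6.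

As for the distance from H4 to N4, the optimised structures have N4-H4 of length 1.04 Å at the path's start and N4-H4 at 1.11 Å at the transition state. The guess of 1.19 Å for N4-H4 lay 0.08 Å too long. On the oxygen side of H4, the geometries give H4-O6 measuring 1.00 Å at the path's end and H4-O6 at 1.45 Å at the saddle point. The guess of 1.37 Å for H4-O6 turned out 0.08 Å too short. The potential aims to copy ωB97M-V with def2-TZVPD. The energy of the saddle point was lowered by three tenths of a kcal/mol, a shift fitted to DFT on like steps. Zero-point energy is left out of the electronic energies, while a hydrogen moves in this step.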